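Read from left to right, the drawing `COC(=O)[N-:6][N+:3](C)=[CH2:4].N#CC[CH:8]=[CH2:5]>>COC(=O)[N:6]1[N:3](C)[CH2:4][CH2:5][C@@H:8]1CC#N` places a methoxycarbonyl group on the anionic nitrogen N6, a methyl group on the cationic nitrogen N3 and a cyanomethyl group on C8 of the alkene. The step drawn here, read from left to right, is a 1,3-dipolar cycloaddition of an azomethine imine to an alkene. The azomethine imine is `[CH2:4]=[N+:3](C)[N-:6]C(=O)OC`: N6 carries the formal negative charge, N3 carries the formal positive charge, and a double bond joins N3 to the methylene carbon C4. The alkene is `[CH2:5]=[CH:8]CC#N`, whose double bond C5-C8 ends in the unsubstituted methylene carbon C5. The product side holds one molecule, `COC(=O)[N:6]1[C@@H:8](CC#N)[CH2:5][CH2:4][N:3]1C`, with a five-membered ring of two nitrogens and three carbons. Two bonds form: C4-C5 joins the two methylene carbons, and N6-C8 joins the anionic nitrogen to the substituted alkene carbon. No bond is lost outright, as drawn: C4-N3 drops to a single bond, and C5-C8 drops to a single bond. The formal charges on N3 and N6 are absent on the product side. C8 is drawn there as a stereocentre. The cyano group lies one carbon removed from C8, and the carbonyl carbon of the methoxycarbonyl group is bonded directly to N6. Both reaction energies are differences between the separate, relaxed molecules of the two sides, product side less reactant side; the geometries, the harmonic frequencies and the energies all come from one level, B3LYP-D3(BJ)/def2-SVP in the gas phase; in this class two molecules become one. This step's reaction energy is -55.2 kcal/mol in electronic energy and -50.4 kcal/mol with zero-point energy: a correction of +4.8 kcal/mol. The correction is a change in zero-point energy, the energy that every vibration keeps even at absolute zero: two molecules end as one, so free motion has turned into further vibrations, and the product side holds more zero-point energy. Over all 22,029 computed steps in which two molecules become one, whatever their class, none larger than 28 non-hydrogen atoms, around a median of +4.5 kcal/mol, four in five of the corrections lie from +3.4 kcal/mol to +5.6 kcal/mol; where no class is known, add 4.5 kcal/mol to the electronic reaction energy and keep a margin of 1.1 kcal/mol. That count is mostly of cycloadditions, though, and a whole class of any kind can lie outside its margin. Among 238 counted steps of this class the median correction is +4.7 kcal/mol; +4.3 kcal/mol to +5.1 kcal/mol holds four in five; the step told here stands inside that range. To estimate the reaction energy with zero-point energy of a further step of this class, add 4.7 kcal/mol to its electronic reaction energy and allow 0.4 kcal/mol, as far as that range reaches from the median; neither margin says how accurate a reaction energy is at this level: each measures the spread of the correction. For this step the count of molecules alone leads to -50.7 kcal/mol, the calculation to -50.4 kcal/mol: a gap of 0.3 kcal/mol, inside the count's margin of 1.1 kcal/mol. With the class known, -55.2 kcal/mol plus 4.7 kcal/mol comes to -50.5 kcal/mol, which leaves 0.1 kcal/mol to the computed -50.4 kcal/mol, inside the class's margin of 0.4 kcal/mol; the nearer estimate is the class's.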